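The nitrone `CC[N+:4](=[CH2:5])[O-:9]` carries an ethyl group on N4, and the alkyne `FC[C:8]#[CH:6]` carries a fluoromethyl group on C8. The reaction as drawn is `CC[N+:4](=[CH2:5])[O-:9].FC[C:8]#[CH:6]>>CC[N:4]1[CH2:5][CH:6]=[C:8](CF)[O:9]1`. The second member differs in one group: a phenyl ring stands on N4 in `c1ccc([N+:4](=[CH2:5])[O-:9])cc1`. N4 gains no new bond in either drawing. It stands next to C5 and O9, the two nitrone atoms that do gain one: C5-C6 and O9-C8 form, and a five-membered ring closes in the product `CC[N:4]1[CH2:5][CH:6]=[C:8](CF)[O:9]1`. C5-N4 drops to a single bond and C6-C8 drops to a double bond in the same step. The alkyne partner is the same in both members.

The fluoromethyl group should make the alkyne somewhat electron-poor, and the filled orbital of the nitrone should then engage the empty orbital of the alkyne. The forecaster reasoned that the ethyl group would feed electron density to nitrogen and make the dipole more nucleophilic. The forecaster mistakenly expected the phenyl ring to spread the charge of the dipole into the ring, though a ring on the middle atom N4 is only cross-conjugated; on that premise it expected the ring to stabilize the starting nitrone, and that part of this delocalization would be lost on the way to the transition state. A phenyl ring should also lower the filled orbital and weaken the interaction with the alkyne. The forecaster expected the ethyl member to have the lower barrier, and it guessed a size for the gap between the two.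

What follows is electronic energy at ωB97M-V/def2-TZVP on geometries from B3LYP-D3(BJ)/def2-SVP in the gas phase, with each barrier counted from the separated molecules, wherever nothing else is named. The blind forecast that the ethyl member would have the lower barrier does not hold: the barrier in electronic energy above the separated molecules at ωB97M-V/def2-TZVP//B3LYP-D3(BJ)/def2-SVP in the gas phase for the phenyl member, 6.9 kcal/mol, is lower than that for the ethyl member, 10.0 kcal/mol. On the size of the separation, the blind forecast of 2.0 kcal/mol for the gap by which the ethyl member would lie below the other, both barriers taken in electronic energy above the separated molecules at ωB97M-V/def2-TZVP//B3LYP-D3(BJ)/def2-SVP in the gas phase, came out 5.1 kcal/mol too large. In the calculation, the barrier in electronic energy above the separated molecules at ωB97M-V/def2-TZVP//B3LYP-D3(BJ)/def2-SVP in the gas phase of the phenyl member lies 3.1 kcal/mol below that of the ethyl member.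

The transition states come next. Bond orders are Wiberg bond orders in the IAO basis, at B3LYP-D3(BJ)/def2-SVP. In each member the reacting atoms form a ring of five atoms. The transition state is early in both members. How far have C5-C6 and O9-C8 come, with C5 and O9 next to the group on N4? The two members are about the same in the mean share of their change in bond order that the two forming bonds have made, the share of its change in bond order that C5-C6 has made, the share of its change in bond order that O9-C8 has made and the synchronicity, all at the transition state. At the product end of the step, the reaction energy in electronic energy between the separate, relaxed molecules of the two sides at ωB97M-V/def2-TZVP//B3LYP-D3(BJ)/def2-SVP in the gas phase for the phenyl member, -56.6 kcal/mol, is lower than that for the ethyl member, -52.9 kcal/mol. Finally, the barrier in electronic energy above the separated molecules at B3LYP-D3(BJ)/def2-SVP in the gas phase for the phenyl member, 1.7 kcal/mol, is lower than that for the ethyl member, 5.3 kcal/mol.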